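Which way round does this methoxy furan add to the arylacetaldehyde, and what do endo and exo change?

Start with the drawings. The furan is `CO[c:2]1[cH:1][cH:3]o[cH:4]1`. Its methoxy group stands on C2, and C2 is bonded directly to C4, one of the two ring carbons next to the ring oxygen. The other such carbon, C3, has C1 as its neighbour, and C1 carries only hydrogen. The aldehyde is `Clc1cccc(C[CH:7]=[O:6])c1`. Its C7 is double-bonded to O6 and also carries a hydrogen and a methylene group, which links it to the chlorinated benzene ring.

Two new bonds must form, and there are two ways to pair the atoms. The meta pairing looks like this: `CO[c:2]1[cH:1][cH:3]o[cH:4]1.Clc1cccc(C[CH:7]=[O:6])c1>>CO[C:2]1=[CH:1][C@@H:3]2O[C@H:4]1[C@H:7](Cc1cccc(Cl)c1)[O:6]2`. There C4-C7 forms and C3-O6 forms, while C7-O6 drops to a single bond and C2-C1 rises to a double bond. The para pairing swaps the partners: `CO[c:2]1[cH:1][cH:3]o[cH:4]1.Clc1cccc(C[CH:7]=[O:6])c1>>CO[C:2]1=[CH:1][C@H:3]2O[C@@H:4]1[O:6][C@@H:7]2Cc1cccc(Cl)c1`. Here C3-C7 forms and C4-O6 forms. Each pairing has an endo and an exo path, and these two share the same bonds and differ by name. That makes four paths: endo meta, exo meta, exo para and endo para. On each of them the reacting atoms form a ring of six atoms at the transition state.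

What would one expect from these structures alone? The forecaster reasoned that the methoxy group on C2 would push electron density onto C4. It reasoned that C4 would then be the most nucleophilic carbon of the diene, and that C7 would be the electrophilic end of the carbonyl. The forecaster expected that joining C4 to C7 would match these two ends, and that joining C3 to C7 would cost energy. Both meta paths should then lie below both para paths. The forecaster argued that endo placement of the benzyl group on C7 would buy nothing electronically. Exo should therefore lie below endo within each pair. The forecaster judged that the gap between meta and para should exceed the gap between endo and exo.

The setting, unless another is named: electronic energy, ωB97M-V/def2-TZVP//B3LYP-D3(BJ)/def2-SVP, the gas phase, with a barrier measured from the separated molecules. The blind forecast that the barriers would rise in the order the exo meta path, the endo meta path, the exo para path and the endo para path does not hold: in rising order of the barrier in electronic energy above the separated molecules at ωB97M-V/def2-TZVP//B3LYP-D3(BJ)/def2-SVP in the gas phase: the endo meta path, 17.6 kcal/mol, and the exo meta path, 17.7 kcal/mol, about the same; the endo para path, 22.0 kcal/mol; the exo para path, 24.1 kcal/mol.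

Take the two meta paths side by side: the barrier in electronic energy above the separated molecules at ωB97M-V/def2-TZVP//B3LYP-D3(BJ)/def2-SVP in the gas phase of the endo meta path and that of the exo meta path lie 0.1 kcal/mol apart, which counts as about the same. For that pair, the endo meta path and the exo meta path lie too close to name a winner. Comparing the two endo paths, the barrier in electronic energy above the separated molecules at ωB97M-V/def2-TZVP//B3LYP-D3(BJ)/def2-SVP in the gas phase of the endo meta path lies 4.4 kcal/mol below that of the endo para path. Comparing the endo meta path with the exo para path, the barrier in electronic energy above the separated molecules at ωB97M-V/def2-TZVP//B3LYP-D3(BJ)/def2-SVP in the gas phase of the endo meta path lies 6.5 kcal/mol below that of the exo para path.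

What do the transition states look like? Bond orders are Wiberg bond orders in the IAO basis and charges are IAO charges, at B3LYP-D3(BJ)/def2-SVP. The transition state is central in all four paths. Take the endo meta path: C4-C7 stands at 64% of its change in bond order at the transition state of the endo meta path, and C3-O6 stands at 36% of its change in bond order. On the exo meta path, C4-C7 stands at 69% of its change in bond order at the transition state of the exo meta path, and C3-O6 stands at 38% of its change in bond order. On the exo para path, C3-C7 stands at 66% of its change in bond order at the transition state of the exo para path, and C4-O6 stands at 38% of its change in bond order. On the endo para path, C3-C7 stands at 67% of its change in bond order at the transition state of the endo para path, and C4-O6 stands at 38% of its change in bond order. Reading each pair of bonds against the other, C4-C7 is further along than C3-O6 at the transition state of the endo meta path, and C4-C7 is further along than C3-O6 at the transition state of the exo meta path. Likewise, C3-C7 is further along than C4-O6 at the transition state of the endo para path, and at the transition state of the exo para path, C3-C7 is further along than C4-O6.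

Now the charges on the two furan carbons that take up new bonds. The endo meta path shows 0.01 e on C4 at the transition state of the endo meta path beside 0.19 e on C3. The endo para path shows 0.04 e on C3 at the transition state of the endo para path beside 0.13 e on C4.

Turning to the products, in rising order of the reaction energy in electronic energy between the separate, relaxed molecules of the two sides at ωB97M-V/def2-TZVP//B3LYP-D3(BJ)/def2-SVP in the gas phase: the endo meta path, -6.5 kcal/mol, and the exo meta path, -6.2 kcal/mol, and the exo para path, -5.8 kcal/mol, about the same; the endo para path, -4.4 kcal/mol.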